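`N[C:9](=[O:6])/[C:1](N)=[CH:7]/O`

The bonds to be made over are C7-O6, C1-C7, C9-C1 and C9-O6, in the step `N[C:9](=[O:6])/[C:1](N)=[CH:7]/O>>N[C:9]1=[C:1](N)[C@@H:7](O)[O:6]1`. In this step a carbon-oxygen bond forms, a carbon-carbon single bond becomes a double bond, a carbon-carbon double bond becomes a single bond and a carbon-oxygen double bond becomes a single bond; the steps of its class, steps that start from one molecule, taken from a public data set and computed anew, all share this pattern of bonds between the same elements. The sorting looks at the changing bonds and at which of them share an atom, at nothing beyond in the molecule; the members hold up to 9 non-hydrogen atoms.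

The reactant is an open chain of three carbons, a primary amide whose carbonyl carbon C9 carries O6 and an amino group. C9 is joined by a single bond to C1, which bears a second amino group and is joined to C7 by a double bond. C7 bears one hydrogen and a hydroxyl group. The carbonyl oxygen O6 and C7 share no bond in the reactant: they stand at the two ends of the chain O6, C9, C1, C7. C7-O6 forms, and C1-C7 drops to a single bond. C9-C1 rises to a double bond, and C9-O6 drops to a single bond. The product is a four-membered ring closed by the new C7-O6 bond, with O6 now an ether oxygen between C9 and C7. C7 is now a stereocentre bearing its hydrogen and hydroxyl group beside O6 and C1, and the ring holds the new double bond, with an amino group on each of its carbons.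

Barriers from the minimum at the reactant end of the path, in electronic energy, in the gas phase, on geometries optimised at B3LYP-D3(BJ)/def2-SVP. Between M06-2X/def2-TZVP and ωB97M-V/def2-TZVP this step's barrier moves by -2.4 kcal/mol: from 49.6 kcal/mol to 47.2 kcal/mol. The class's own record, 123 steps computed alike: a median move of -2.5 kcal/mol, eight of ten from -3.0 kcal/mol to -2.0 kcal/mol: this step lies inside that span. What carries over to a next step computed alike is the barrier at M06-2X/def2-TZVP plus the class's median, with an allowance of 0.5 kcal/mol, as an estimate of the barrier at ωB97M-V/def2-TZVP: of the steps counted, eight of ten or more bear that out. This step's own barriers, 49.6 kcal/mol at M06-2X/def2-TZVP and 47.2 kcal/mol at ωB97M-V/def2-TZVP, differ by 2.4 kcal/mol; with the median added the sum reads 47.1 kcal/mol and misses by 0.1 kcal/mol: within the allowance. This step belongs to the 123 steps counted.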